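In `COC[CH2:9][OH:1].C1CC1[N:4]=[CH2:6]>>COC[CH:9]=[O:1].C1CC1[NH:4][CH3:6]`, four bonds are at stake: O1-H1 and H9-C9 break, H1-N4 and H9-C6 form. The two hydrogens that move sit on neighbouring atoms of the alcohol `COC[CH2:9][OH:1]`: H1 on the oxygen O1 and H9 on the carbon C9. The two atoms that take them up are neighbours as well, the nitrogen N4 and the methylene carbon C6 of the imine `[CH2:6]=[N:4]C1CC1`. H1 therefore passes from oxygen to nitrogen, and H9 passes from carbon to carbon. C9-O1 rises to a double bond, so the alcohol end becomes the aldehyde group of `COCC=O`. C6-N4 drops to a single bond, so the imine becomes the amine `CNC1CC1`. The methoxy group of the alcohol and the three-membered ring of the imine lie outside these changes and reappear unaltered in the products. The step drawn here, read from left to right, is an uncatalysed transfer of two hydrogens from an alcohol to an imine.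

The saddle point of this step and the minima on both sides were optimised at B3LYP-D3(BJ)/def2-SVP in gas phase. B3LYP/6-31G(d) and ωB97X-D/def2-SVP enter as single points on those structures. Three questions stay open for this one saddle point. How high does it lie above the separated molecules at each level? How far apart do the levels place it? What reaction energy does each level assign to the step? Here the level is B3LYP-D3(BJ)/def2-SVP in the gas phase, energies are told in electronic energy and a barrier is measured from the separated molecules, save where something else is named.

The shifts against the geometry's own level come ahead of the barriers themselves. Set against B3LYP-D3(BJ)/def2-SVP, B3LYP/6-31G(d)//B3LYP-D3(BJ)/def2-SVP raises the barrier, counted from the separated molecules, by 8.0 kcal/mol; both barriers are in electronic energy in the gas phase. The second single-point level is treated in the same way: set against B3LYP-D3(BJ)/def2-SVP, ωB97X-D/def2-SVP//B3LYP-D3(BJ)/def2-SVP raises the barrier, counted from the separated molecules, by 3.8 kcal/mol; both barriers are in electronic energy in the gas phase. The barriers themselves then stand in the same order of levels, opened by the geometry's own: keeping the structures of the saddle point and of the minima on both sides as B3LYP-D3(BJ)/def2-SVP gave them, the barrier in electronic energy above the separated molecules in the gas phase is 21.4 kcal/mol at B3LYP-D3(BJ)/def2-SVP, 29.4 kcal/mol at B3LYP/6-31G(d) and 25.2 kcal/mol at ωB97X-D/def2-SVP.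

Now the reaction energies. Read from left to right, the step has a reaction energy of -3.9 kcal/mol at B3LYP-D3(BJ)/def2-SVP in the gas phase, in electronic energy, between the separate, relaxed molecules of the two sides. In the same order of levels, there comes next a reaction energy of -3.9 kcal/mol at B3LYP/6-31G(d)//B3LYP-D3(BJ)/def2-SVP in the gas phase, in electronic energy, between the separate, relaxed molecules of the two sides, and then a reaction energy of -5.2 kcal/mol at ωB97X-D/def2-SVP//B3LYP-D3(BJ)/def2-SVP in the gas phase, in electronic energy, between the separate, relaxed molecules of the two sides.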